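What happens when this silylated azide meets cyclopropene, and how high is the barrier?

Let us begin with the drawing: `C[Si](C)(C)C[N:7]=[N+:5]=[N-:3].C1[CH:6]=[CH:2]1>>C[Si](C)(C)C[N:7]1[N:5]=[N:3][C@H:2]2C[C@@H:6]12`.

Take the neighbours of the reacting atoms in turn. In the azide, N7 carries a methylene group, and that methylene carbon carries the trimethylsilyl group, so one carbon lies between silicon and N7. N7 is joined to N5 and N5 to N3, which gives a chain of three nitrogens with N3 at its free end. As drawn, both links of the chain are double bonds, N5 bears a formal positive charge and N3 a formal negative charge. N3 carries no substituent.

In cyclopropene, C2 and C6 are the two ring carbons joined by the double bond. Each bears one hydrogen, and each is bonded to the third ring atom, a methylene carbon. In the drawing of this partner alone, only the labels tell C2 from C6.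

Now read the product. Every atom of both partners is still there. N7 is bonded to C6 and N3 to C2, so each end of the nitrogen chain now holds one carbon of the former double bond. N7 has three single bonds, to its methylene carbon, to N5 and to C6. The ring methylene still bridges C2 and C6, so the three-membered ring remains. N7, N5, N3, C2 and C6 make a new five-membered ring, which shares C6-C2 with the three-membered ring. The trimethylsilyl group and its methylene stay as they were. N7-C6 and N3-C2 form in the same step, and at the saddle point of that step the reacting atoms form a ring of five atoms.

What does it take to reach that saddle point?

No structure was relaxed in a solvent: each number there rests on single points at the gas-phase geometries and is set against the gas phase; energies are electronic, at B3LYP-D3(BJ)/def2-SVP, the barrier counted from the complex of the two partners; 0.5 kcal/mol or less counts as about the same.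

The calculation gives this addition across C6-C2 a barrier of 11.8 kcal/mol in the gas phase.

The conductor-like model raises the barrier by 0.6 kcal/mol in acetonitrile and raises it by 0.4 kcal/mol in toluene: the second counts as about the same as in the gas phase.

SMD raises the barrier by 0.3 kcal/mol in acetonitrile and leaves it unchanged to the tenth of a kcal/mol in toluene: both count as about the same as in the gas phase.

For each solvent the two continuum models, the conductor-like one and SMD, give barriers within 0.5 kcal/mol of each other.

By charge is meant the IAO charge.

The labelled atoms are N7, N5 and N3 of the azide and C2 and C6 of the cyclopropene, where N7-C6 and N3-C2 form, N7-N5 drops to a single bond, C6-C2 drops to a single bond, and N5-N3 stands double in both drawn structures.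

The labelled atoms bear 0.20 e less charge, whatever its sign, at the transition state than at the reactant end of the path.

Of every 100 steps computed alike whose labelled atoms bear over 0.10 e less charge, signs aside, at the transition state, acetonitrile in the conductor-like model lowers the barrier in 31, leaves it about the same in 36 and raises it in 33: this step is one of the 33 with the higher barrier; in SMD acetonitrile leaves this step's barrier about the same.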